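I start with the drawing. The step, as drawn, is `Br[C:2]([CH:3]=[CH2:5])=[CH2:8].C[C:9](C(=O)C(F)(F)F)=[CH2:7]>>C[C@@:9]1(C(=O)C(F)(F)F)[CH2:8][C:2](Br)=[CH:3][CH2:5][CH2:7]1`. The step drawn here, read from left to right, is a Diels-Alder reaction. Partner A is `[CH2:5]=[CH:3][C:2](=[CH2:8])Br`, which bears C2, C3, C5 and C8, and partner B is `[CH2:7]=[C:9](C)C(=O)C(F)(F)F`, which bears C7 and C9.

I go through partner A atom by atom. Bromine sits on C2, one of the two inner carbons. C3, the other inner carbon, carries a hydrogen. C5 and C8 are the two methylene ends, and neither bears a substituent. So the bromine stands next to C8 and two bonds away from C5.

Now partner B. C7 is a bare methylene end. C9 carries a methyl group and the trifluoroacetyl group, so both substituents of this double bond sit on one carbon.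

Next I pair the ends. C5 bonds to C7 and C8 bonds to C9: two bonds form. C2-C8, C5-C3 and C7-C9 each drop to a single bond, and C3-C2 rises to a double bond. The product ring has six carbons: C2, C3, C5, C7, C9 and C8. C9 ends up holding the methyl and trifluoroacetyl groups, and bromine stays on C2.

Several things are open. How long are the two new bonds at the saddle point? Which partner gives up charge? How high is the climb, and where does the step end? I take the geometry first.

The transition state is endo, with the trifluoroacetyl group as the reference group for that word. Its optimised structure has lengths of 2.03 Å for C5-C7 and 2.68 Å for C8-C9 at the transition state. For scale, the path finishes with C5-C7 measuring 1.53 Å at the product end of the path and C8-C9 measuring 1.55 Å. The structure has a single imaginary frequency of 444i cm-1. I look at what moves in it. Of the stretching of the two forming bonds in the imaginary mode, C5-C7 makes up 86%.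

Now progress. By bond order is meant the Wiberg bond order in the IAO basis, by charge the IAO charge, at B3LYP-D3(BJ)/def2-SVP. How far has each new bond come? The saddle point carries a C5-C7 bond order of 0.48 at the transition state and a C8-C9 bond order of 0.17. C5-C7 stands at 47% of its change in bond order, and C8-C9 stands at 18% of its change in bond order. Along the path C8-C9 lags behind C5-C7. Do the bonds change in separate stages? Along the path the bonds change in one stage, with a synchronicity of 0.55 at the transition state. And the old bonds? Partner A has a C3-C2 bond order of 1.30 at the transition state, a C5-C3 bond order of 1.44 and a C2-C8 bond order of 1.60. Partner B has a C7-C9 bond order of 1.41.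

Where between the two ends does the saddle point lie? On average the two forming bonds stand at 32% of their change in bond order, and the saddle point is early.

Which partner gives up charge? I compare the two frontier pairings. The gap from the HOMO of partner A to the LUMO of partner B at B3LYP-D3(BJ)/def2-SVP, 4.3 eV, is smaller than the gap from the HOMO of partner B to the LUMO of partner A at B3LYP-D3(BJ)/def2-SVP, 6.5 eV. Partner A has given up 0.12 e of charge at the transition state, and partner B has taken up 0.12 e of charge at the transition state.

Last comes the energy. How high is the climb? Unless something else is named, an energy here is an electronic energy at ωB97M-V/def2-TZVP on geometries from B3LYP-D3(BJ)/def2-SVP in the gas phase and a barrier is counted from the separated molecules. The calculation gives a barrier that comes to 16.5 kcal/mol above the separated molecules, in electronic energy at ωB97M-V/def2-TZVP//B3LYP-D3(BJ)/def2-SVP in the gas phase. Where does the step end? It ends at a reaction energy of -44.7 kcal/mol between the separate, relaxed molecules of the two sides, in electronic energy at ωB97M-V/def2-TZVP//B3LYP-D3(BJ)/def2-SVP in the gas phase.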